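Which bonds have to be made and broken, and between which labelled atoms, in `O=c1o[c:6](C(F)(F)F)[cH:1][cH:2][cH:3]1.C[C:9]#[CH:5]>>C[C:9]1=[CH:5][C@H:3]2C(=O)O[C@:6]1(C(F)(F)F)[CH:1]=[CH:2]2`?

The step drawn here, read from left to right, is a Diels-Alder reaction of a 2-pyrone with an alkyne.

C3-C5 and C6-C9 are the two bonds that form, each joining a carbon of the pyrone to a carbon of the alkyne. The drawing shows no bond that breaks outright. In the same step the triple bond C5-C9 drops to a double bond, C3-C2 and C1-C6 each drop to a single bond, and C2-C1 rises to a double bond.

What are the two molecules on the left? The pyrone is a six-membered ring of five carbons and one oxygen, with a carbonyl group on a ring carbon next to that oxygen. The alkyne is a chain of three carbons with its triple bond at one end.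

What stands at the four reacting atoms? C6 carries the trifluoromethyl group and C9 the methyl group. C3 and C5 each carry one hydrogen.

What is the single molecule on the right? It is a bicyclic lactone with C3 and C6 as its bridgeheads. Three bridges of two atoms each join them: C1 and C2 with their double bond, C5 and C9 with theirs, and the carbonyl carbon with the ring oxygen. C3 and C6 are stereocentres, each drawn with a defined configuration.

In this class two molecules become one; everything here is at B3LYP-D3(BJ)/def2-SVP in the gas phase, the geometries and harmonic frequencies too; each reaction energy is the difference between the separate, relaxed molecules of the two sides: what the product side has, less what the reactant side has; 298.15 K, every species an ideal gas at 1 atm.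

The electronic reaction energy of this step, -37.8 kcal/mol, becomes -20.2 kcal/mol in free energy: the correction amounts to +17.6 kcal/mol.

Two molecules end as one, so free motion has turned into vibration: the entropy term alone comes to +14.8 kcal/mol; zero-point energy and thermal enthalpy make up the other +2.8 kcal/mol of the correction.

Whatever the class, over 22,021 computed steps in which two molecules become one, the largest with 28 non-hydrogen atoms, the median correction is +18.1 kcal/mol, four in five from +16.1 kcal/mol to +19.7 kcal/mol; so a step of no known class is estimated by its electronic reaction energy plus 18.1 kcal/mol, with 2.0 kcal/mol as the margin. The margin is too narrow for some kinds of joining, though, whose correction is only about 15 kcal/mol.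

In this class by itself 389 steps are counted: a median correction of +18.1 kcal/mol, with four in five from +16.6 kcal/mol to +18.9 kcal/mol; the step told here stands inside that range.

On a further step of the class the estimate of the reaction energy in free energy is its electronic reaction energy plus 18.1 kcal/mol, give or take 1.5 kcal/mol (how far that range reaches from its median); a margin here is on the correction alone, not on the reaction energy's own accuracy.

The coarser rule, worked on this step, gives -19.7 kcal/mol where the calculation has -20.2 kcal/mol: 0.5 kcal/mol apart, inside the coarser rule's margin of 2.0 kcal/mol.

By the class's rule the estimate is -37.8 kcal/mol plus 18.1 kcal/mol, or -19.7 kcal/mol: a gap of 0.5 kcal/mol to the computed -20.2 kcal/mol, inside that rule's margin of 1.5 kcal/mol; of the two rules neither lands nearer.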